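The forecaster had only the drawn structures, the two bonds that change, the method and the medium. No energy, no distance and no bond order of the calculation was before it. The reactant is `[H]/[C-]=C/[N+](C)=N/[H]` and the product is `[H]/N=N/C=C\C`; with labels, the step is `[H]/N=[N+:7](/C=[C-:2]/[H])[CH3:1]>>[H]/N=[N:7]/C=[CH:2]\[CH3:1]`.

What do the drawings alone say? C1 is a methyl carbon bonded to N7, which carries a formal positive charge. C2 is a vinyl carbon with a formal negative charge. One alkene carbon stands between N7 and C2. In the product the methyl group sits on C2, and neither formal charge remains. C1-N7 breaks and C1-C2 forms. The reacting atoms close a ring of four atoms at the transition state, made of C1, N7, the intervening alkene carbon and C2.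

How high did the climb look from there? The forecaster reasoned that the separated charges make the reactant costly and that the neutral product would lie well below it. It reasoned that this driving force and the nucleophilic carbanion should bring the barrier down. The forecaster thought that the four-centre arrangement would push the barrier up, and that giving up the bond to nitrogen ahead of any return from the new carbon-carbon bond would add to the cost. The forecaster concluded that the barrier should be moderate, under that of a thermoneutral methyl shift.

Where on the path did it put the saddle point? The forecaster argued that a reactive anion beside a cationic nitrogen, with such a driving force, should give an early transition state. It expected the methyl group to have moved only slightly off nitrogen. The old bond should then be moderately stretched, and the new one should still be long.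

Now to the calculation, beginning with geometry. The methyl group starts from a C1-N7 distance of 1.48 Å at the reactant end of the path. The optimised saddle point shows a C1-N7 distance of 2.02 Å at the transition state. For this breaking bond, the forecast of 1.95 Å for C1-N7 is 0.07 Å shorter than the calculated value and counts as a hit.

The other contact of the methyl carbon comes next. The same structure has a C1-C2 distance of 2.32 Å, and the path ends with a C1-C2 distance of 1.49 Å at the product end of the path. The blind forecast of 2.25 Å for C1-C2 at the transition state is 0.07 Å shorter than the calculated value and counts as a hit.

How is the path built? In the calculation, the path has a single stage.

How far has each bond come at the top? A convention is needed for that: by bond order is meant the Wiberg bond order in the IAO basis, by charge the IAO charge, at B3LYP-D3(BJ)/def2-SVP. The computed values are a bond order of 0.43 for C1-N7 at the transition state and a bond order of 0.45 for C1-C2. Counted as progress, C1-N7 has made 55% of its change in bond order, and C1-C2 has made 40% of its change in bond order. Over both bonds, on average the two forming and breaking bonds stand at 47% of their change in bond order. On the position of the saddle point, the blind forecast that the transition state would be early does not hold: this is a central transition state.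

What of the charges on the three reacting atoms? N7 carries a charge of 0.21 e on N7 at the reactant end of the path and a charge of 0.06 e on N7 at the transition state. C2 carries a charge of -0.44 e on C2 at the reactant end of the path and a charge of -0.30 e on C2 at the transition state. The migrating carbon C1 has a charge of -0.33 e on C1 at the reactant end of the path and a charge of -0.31 e on C1 at the transition state.

The energies remain, and they too need a convention: barriers are counted from the minimum at the reactant end of the path; unless something else is named they are given in electronic energy, in the gas phase, at ωB97M-V/def2-TZVP//B3LYP-D3(BJ)/def2-SVP. Between the two ends the calculation finds a -67.9 kcal/mol reaction energy in electronic energy between the minima at the two ends of the path at ωB97M-V/def2-TZVP//B3LYP-D3(BJ)/def2-SVP in the gas phase.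

How high is the climb? On the level of the geometry itself the step has a barrier in electronic energy above the minimum at the reactant end of the path at B3LYP-D3(BJ)/def2-SVP in the gas phase that comes to 35.1 kcal/mol. A second functional yields a barrier in electronic energy above the minimum at the reactant end of the path at M06-2X/def2-TZVP//B3LYP-D3(BJ)/def2-SVP in the gas phase that comes to 38.8 kcal/mol. The reference method arrives at a barrier in electronic energy above the minimum at the reactant end of the path at ωB97M-V/def2-TZVP//B3LYP-D3(BJ)/def2-SVP in the gas phase that comes to 37.9 kcal/mol. Against that value, the blind forecast of 18.0 kcal/mol for the barrier in electronic energy above the minimum at the reactant end of the path at ωB97M-V/def2-TZVP//B3LYP-D3(BJ)/def2-SVP in the gas phase lies 19.9 kcal/mol under the calculated value.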